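`C[C:1](=O)[C@H:6](N)/[CH:3]=[CH:9]\C`

Question: for the shift of the acetyl carbon C1 in `C/[CH:9]=[CH:3]\[C@@H:6](N)[C:1](C)=O` to give `CC(=O)[C@@H](C)/C=C\N`, describe how the bonds change along the computed path, where the transition state lies and how high the barrier is.

The reacting atoms C1, C6, C3 and C9 form a ring of four atoms at the transition state. The labelled reaction is `C[C:1](=O)[C@H:6](N)/[CH:3]=[CH:9]\C>>C[C:1](=O)[C@@H:9](C)/[CH:3]=[CH:6]\N`. In the reactant, C1 is the carbonyl carbon of the acetyl group, and it is bonded to C6, the carbon that carries the amino group. C6 is joined to C3, and C3 is doubly bonded to C9, which carries a methyl group. In the product the acetyl group stands on C9. The bond C1-C9 forms and the bond C6-C1 breaks. Within the three-carbon chain, C6-C3 rises to a double bond and C3-C9 drops to a single bond. The amino group now sits on an alkene carbon, and C9 has become the stereocentre.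

Three things are open. Where on the path does the transition state lie? Do C6-C1 and C1-C9 change in the same measure, or does one run in front of the other? How high is the barrier?

Two conventions are needed for the answer. As to the energies, the level is B3LYP-D3(BJ)/def2-SVP in the gas phase and the energies are given in electronic energy, unless something else is named; a barrier is counted from the minimum at the reactant end of the path. As to the bonds, by bond order is meant the Wiberg bond order in the IAO basis.

The place to look at is the top of the path, where C1 stands between its old partner C6 and its new partner C9. There the calculation finds the following: 50% into the stretch of the path in which the bonds change, the electronic energy at B3LYP-D3(BJ)/def2-SVP in the gas phase stands at 53.0 kcal/mol above the minimum at the reactant end of the path; C1-C9 is 2.26 Å long (bond order 0.29), C6-C1 is 2.15 Å long (0.29). On the position of the saddle point, the transition state comes at 50% of the stretch of the path in which the bonds change.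

The equal bond orders at one point leave the question of sequence over the whole path open, and each bond has its own midpoint of change. For the bond to C6, C6-C1 reaches half of its change at 36% of that stretch. For the bond to C9, C1-C9 reaches half of its change at 67% of that stretch. As for the sequence, along the path C1-C9 lags behind C6-C1.

The height of the top is the barrier of the step. The path itself has a 53.0 kcal/mol barrier in electronic energy above the minimum at the reactant end of the path at B3LYP-D3(BJ)/def2-SVP in the gas phase. On the same geometries, the second method yields a 60.2 kcal/mol barrier in electronic energy above the minimum at the reactant end of the path at ωB97M-V/def2-TZVP//B3LYP-D3(BJ)/def2-SVP in the gas phase.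

What remains is the product end of the stretch, where the thing to look at is the distance of C1 from each of its two partners. In the computed structure there, 99% into the stretch of the path in which the bonds change, the electronic energy at B3LYP-D3(BJ)/def2-SVP in the gas phase stands at 12.0 kcal/mol above the minimum at the reactant end of the path; C1-C9 is 1.60 Å long (bond order 0.90), C6-C1 is 2.56 Å long (0.06).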